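The reactant `C=[CH:6][CH:3](N)[C:5](=O)[NH:8]C` is a secondary amide. Its carbonyl carbon C5 is bonded to the nitrogen N8, which bears a methyl group and a hydrogen, and to the carbon C3. C3 in turn bears an amino group and the vinyl group, which is attached through C6. The products are `N[CH:3]=[C:5]=O` and `C=[CH:6][NH:8]C`. Reading one side against the other, the vinyl carbon C6 changes its neighbour: C3-C6 breaks and N8-C6 forms. The amide bond N8-C5 breaks, and C3-C5 rises to a double bond in the fragment that keeps the oxygen. The four reacting atoms N8, C5, C3 and C6 close a ring of four atoms at the transition state.

What would one expect from these structures alone? The forecaster reasoned that a thermal shift of a vinyl carbon across four centres would have no favourable orbital pathway. It reasoned further that a carbon-carbon single bond would have to be given up along with the stabilisation of the amide, so the barrier should be very high. The forecaster judged the amino group and the methyl group to be of small help. The forecaster assumed that the fragments would lie well above the amide in energy, so the transition state should be late. On the sequence, the forecaster pictured the lone pair of N8 reaching for C6 while the vinyl group leaves C3, and it expected the amide bond to let go only afterwards. One saddle point was expected, with a path that would run through it in two stages.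

For the numbers a convention is needed: what follows is electronic energy at B3LYP-D3(BJ)/def2-SVP in the gas phase wherever nothing else is named, with each barrier counted from the minimum at the reactant end of the path. A second convention concerns the bonds: by bond order is meant the Wiberg bond order in the IAO basis.

The place to look at on the climb is the top, where the vinyl carbon stands between its old and its new neighbour while the amide bond is still in place: at 34% of the stretch of the path in which the bonds change the electronic energy at B3LYP-D3(BJ)/def2-SVP in the gas phase is 89.0 kcal/mol above the minimum at the reactant end of the path, with N8-C6 at 1.66 Å (bond order 0.70), C3-C6 at 1.92 Å (0.54), N8-C5 at 1.54 Å (0.80). As for the two bonds at C6, N8-C6 is further along than C3-C6 at the transition state. For the two bonds at the nitrogen, at the transition state, N8-C6 is further along than N8-C5. The location of the saddle point can now be judged. The blind forecast that the transition state would be late does not hold: judged by how far the bond changes have come, the transition state is central.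

The height of this point amounts to an 89.0 kcal/mol barrier in electronic energy above the minimum at the reactant end of the path at B3LYP-D3(BJ)/def2-SVP in the gas phase. A single-point energy on the same geometry gives an 89.5 kcal/mol barrier in electronic energy above the minimum at the reactant end of the path at ωB97M-V/def2-TZVP//B3LYP-D3(BJ)/def2-SVP in the gas phase. Concerning the height, the blind forecast of 58.0 kcal/mol for the barrier in electronic energy above the minimum at the reactant end of the path at B3LYP-D3(BJ)/def2-SVP in the gas phase lies 31.0 kcal/mol under the calculated value.

Beyond the top, what remains to be followed is the separation of N8 from C5 and the distance between C3 and the departed vinyl carbon. At the product end of the stretch the two fragments can be inspected: at 100% of the stretch of the path in which the bonds change the electronic energy at B3LYP-D3(BJ)/def2-SVP in the gas phase is 40.2 kcal/mol above the minimum at the reactant end of the path, with N8-C6 at 1.40 Å (bond order 1.10), C3-C6 at 3.24 Å (0.00), N8-C5 at 2.20 Å (0.21).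

Two questions about the course of the path are left. On its shape, the blind forecast that the path would run in two stages does not hold: the path has a single stage. Now the sequence at the nitrogen. The forecast that N8-C6 would change before N8-C5 along the path has the numbers leaning in its favour: they put N8-C6 ahead, though not by enough on every measure for a firm call.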